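`COC(=O)[C:1](S(C)(=O)=O)=[N+:2]=[N-:4].c1coc([C:9]#[CH:3])c1`

Five atoms make up the ring in which the bonds change: C1, N2, N4, C9 and C3. The reaction as drawn is `COC(=O)[C:1](S(C)(=O)=O)=[N+:2]=[N-:4].c1coc([C:9]#[CH:3])c1>>COC(=O)[C@:1]1(S(C)(=O)=O)[N:2]=[N:4][C:9](c2ccco2)=[CH:3]1`. As drawn, from left to right, this step is a 1,3-dipolar cycloaddition of a diazo compound to an alkyne.

In the diazo compound, C1 carries an ester group and a methylsulfonyl group, and N2 stands between C1 and N4, with a formal positive charge on N2 and a formal negative charge on N4. In the alkyne, C9 carries a furan ring and C3 carries a hydrogen. Three atoms of one molecule and two of the other are therefore joined in the ring. C1-C3 forms, and N4-C9 forms. C1-N2 drops to a single bond. C3-C9, drawn triple in the alkyne, is drawn double in the ring, and N2-N4 is drawn double on both sides. In the ring as drawn, C1 is bonded to N2 and C3 and keeps both its groups, and C9 keeps the furan ring.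

The two new bonds are the ones to follow along the path. Barriers are counted from the complex of the two partners; unless something else is named they are given in electronic energy, in the gas phase, at B3LYP-D3(BJ)/def2-SVP. The charges are IAO charges and the bond orders are of Wiberg's kind, in the IAO basis. Take the pairs C1 and C3, N4 and C9: how far apart do they stand, and how high is the energy, near the start of the stretch? 4% into the stretch of the path in which the bonds change, the electronic energy at B3LYP-D3(BJ)/def2-SVP in the gas phase stands at 13.2 kcal/mol above the complex of the two partners; C1-C3 is 2.49 Å long (bond order 0.08), N4-C9 is 2.65 Å long (0.05).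

In how many stages do the bonds change? Along the path the bonds change in one stage.

And where does each new bond reach the midpoint of its change? C1-C3 reaches half of its change at 43% of the stretch of the path in which the bonds change; N4-C9 reaches half of its change at 53% of that stretch.

Where does the transition state lie? The transition state lies at 31% of that stretch. Judged by how far the bond changes have come, the transition state is early.

How high is the barrier? The climb comes out as a barrier in electronic energy above the complex of the two partners at B3LYP-D3(BJ)/def2-SVP in the gas phase that comes to 19.6 kcal/mol. Beside it stands a barrier in electronic energy above the complex of the two partners at ωB97M-V/def2-TZVP//B3LYP-D3(BJ)/def2-SVP in the gas phase that comes to 22.3 kcal/mol.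

Look again at C1-C3 and N4-C9. 31% into the stretch of the path in which the bonds change, the electronic energy at B3LYP-D3(BJ)/def2-SVP in the gas phase stands at 19.6 kcal/mol above the complex of the two partners; C1-C3 is 2.16 Å long (bond order 0.33), N4-C9 is 2.36 Å long (0.25). At 31% of that stretch the path is not yet at its end: the energy there lies 62.0 kcal/mol above the minimum at the product end of the path. The calculation gives a reaction energy in electronic energy between the minima at the two ends of the path at B3LYP-D3(BJ)/def2-SVP in the gas phase that comes to -42.4 kcal/mol.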